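`CO[C:2]([CH:8]=[CH2:1])=[CH2:7].c1ccc([CH:4]=[S:5])cc1`

What has to be made and broken among C1, C4, S5 and C7 in `CO[C:2]([CH:8]=[CH2:1])=[CH2:7].c1ccc([CH:4]=[S:5])cc1>>CO[C:2]1=[CH:8][CH2:1][C@@H:4](c2ccccc2)[S:5][CH2:7]1`?

The step drawn here, read from left to right, is a hetero-Diels-Alder reaction of a diene with a thiocarbonyl compound.

What are the two molecules on the left? One is a butadiene whose chain runs C7, C2, C8, C1, with its double bonds at C2-C7 and C1-C8. C7 and C1 are its two methylene ends, C8 carries one hydrogen, and C2 carries a methoxy group. The other is thiobenzaldehyde, in which C4 is double-bonded to S5 and carries a phenyl group and one hydrogen.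

Which bonds are new on the right? C1-C4 forms, joining a methylene end of the diene to the carbon of the thiocarbonyl group. C7-S5 forms, joining the other methylene end to the sulfur.

Which double bonds are gone? C4-S5 drops to a single bond. C1-C8 and C2-C7 each drop to a single bond as well, and C8-C2 rises to a double bond.

What is the molecule on the right? It is a cyclic enol ether: a six-membered ring of five carbons and one sulfur atom. C4 is a stereocentre, drawn with one configuration.

The energies are electronic, in the gas phase; the geometries come from B3LYP-D3(BJ)/def2-SVP and stay the same at both levels; reaction energies are differences between the separate, relaxed molecules of the two sides.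

For this step the calculation gives a reaction energy of -35.2 kcal/mol at B3LYP-D3(BJ)/def2-SVP and of -39.3 kcal/mol at ωB97M-V/def2-TZVP; the shift is -4.1 kcal/mol.

Within the class, over 160 counted steps, the shift has its median at -3.8 kcal/mol; -5.9 kcal/mol to -1.6 kcal/mol holds eight of ten; this step, one of those counted, lies inside that span.

For a further step in this class, the reaction energy at ωB97M-V/def2-TZVP is estimated as the one at B3LYP-D3(BJ)/def2-SVP less 3.8 kcal/mol, with a margin of 2.2 kcal/mol, that span's farthest reach from its median; that margin is on the change of level alone; in this class the margin exceeds half of the median shift (2.2 kcal/mol against 3.8 kcal/mol): eight of ten counted steps shift the same way, by anything from -5.9 kcal/mol to -1.6 kcal/mol, so the rule gives the direction rather than the size.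

On this step: -35.2 kcal/mol less 3.8 kcal/mol gives -39.0 kcal/mol, where ωB97M-V/def2-TZVP gives -39.3 kcal/mol, 0.3 kcal/mol away, inside the margin; if the 3.8 kcal/mol is left out, the gap comes to 4.1 kcal/mol.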